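`CC(C)(C)O/[C:4]([CH:5]=[CH2:2])=[CH:7]/[CH:3]=[CH:9]\[CH3:8]>>CC(C)(C)O[C:4](=[CH:5]/[CH3:2])/[CH:7]=[CH:3]\[CH:9]=[CH2:8]`

`Oc1ccc(/[C:4]([CH:5]=[CH2:2])=[CH:7]/[CH:3]=[CH:9]\[CH3:8])cc1>>Oc1ccc([C:4](=[CH:5]/[CH3:2])/[CH:7]=[CH:3]\[CH:9]=[CH2:8])cc1`

Read from left to right, both reactions drawn here are of one class: each is a [1,7]-sigmatropic hydrogen shift.

The tert-butoxy member and the 4-hydroxyphenyl member share one unbranched carbon chain, running C2, C5, C4, C7, C3, C9, C8, and one change along it. Each reactant is an open-chain conjugated triene, with double bonds C5-C2, C7-C4 and C9-C3. C8 is a methyl carbon at one end of the chain, and C2 is a methylene end at the other. In both reactions H8-C8 breaks and H8-C2 forms, so one hydrogen passes from one end of the chain to the other. In the drawing, C8-C9, C3-C7 and C4-C5 each rise to a double bond, while C9-C3, C7-C4 and C5-C2 each drop to a single bond. The one group changed is the substituent on C4: a tert-butoxy group, bound through its oxygen, in the tert-butoxy member, and a 4-hydroxyphenyl group, bound through a ring carbon, in the 4-hydroxyphenyl member. C4 carries neither bond to H8: C5 stands between it and C2, and C7, C3 and C9 stand between it and C8. The products are again open-chain conjugated trienes, with C2 as a methyl carbon, C8 as a methylene end, and the group still on C4.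

Each structure is the one optimised at B3LYP-D3(BJ)/def2-SVP, whatever the level of its energy; for either member a barrier is the height above the reactant at its lowest located minimum; a gap is called only where it is larger than 1.0 kcal/mol; the kind of energy and the medium stay the same throughout: electronic energy, in the gas phase.

At B3LYP-D3(BJ)/def2-SVP one finds a barrier of 22.9 kcal/mol for the tert-butoxy member and of 21.8 kcal/mol for the 4-hydroxyphenyl member; between the two lies a gap of 1.1 kcal/mol, the 4-hydroxyphenyl member being the lower.

The tert-butoxy member's barrier stands at 28.4 kcal/mol and the 4-hydroxyphenyl member's at 27.8 kcal/mol at ωB97M-V/def2-TZVP, a gap of 0.6 kcal/mol: too close to call.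

Set against B3LYP-D3(BJ)/def2-SVP, ωB97M-V/def2-TZVP moves the tert-butoxy member's barrier by +5.5 kcal/mol and the 4-hydroxyphenyl member's by +6.0 kcal/mol; the gap between the two, counted as the 4-hydroxyphenyl member's barrier less the tert-butoxy member's, changes from -1.1 kcal/mol to -0.6 kcal/mol, by 0.5 kcal/mol.

Among 165 counted pairs that 68 reactions of the class form, the sizes of the moves have these medians: 6.2 kcal/mol for a barrier, 0.5 kcal/mol for a gap; for eight of ten gaps the move is 0.8 kcal/mol or less; taken over the 103 pairs whose gap is called at B3LYP-D3(BJ)/def2-SVP: the same order at ωB97M-V/def2-TZVP in 80, the other order in none, too close to call in 23; this pair is one of those counted.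

When a further pair of the class is taken up, the estimate of the gap at ωB97M-V/def2-TZVP is the gap at B3LYP-D3(BJ)/def2-SVP, to within 0.8 kcal/mol in eight cases of ten; the barriers themselves move at least twice as far: 6.2 kcal/mol in the median against 0.5 kcal/mol; the 0.8 kcal/mol comes from the spread of the gaps' moves and says nothing of the error of either level.

This pair's own move of the gap, 0.5 kcal/mol, lies within the 0.8 kcal/mol that covers eight cases of ten; and the order that is called at B3LYP-D3(BJ)/def2-SVP cannot be called at ωB97M-V/def2-TZVP.

How often such an estimate holds was counted on some computed cases of the class; for further cases it may hold less often.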